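`N[C:5]#[N:9].[OH:6][N:7]=[O:4]`

The reacting atoms close a ring of five: C5 and N9 of the cyano group in `N[C:5]#[N:9]`, and N7, O6 and H6 of `[OH:6][N:7]=[O:4]`. Going round, C5 is bonded to N9, N9 faces H6, H6 sits on O6, O6 is bonded to N7, and N7 faces C5. The fourth oxygen-side atom, O4, hangs on N7 outside the ring, and the amino group on C5 stays where it is.

What has to happen can be read off the product `N/[C:5](=[N:9]/[H])[N+:7]([O-:4])=[O:6]`. N7-C5 forms, which ties the two molecules into one. N9-H6 forms and O6-H6 breaks, so the hydrogen moves from oxygen to the nitrogen end of the cyano group. The triple bond C5-N9 drops to a double bond, N7-O6 rises to a double bond, and N7-O4 drops to a single bond. In the product N7 carries a formal positive charge and O4 a formal negative one, a nitro group on the carbon of an amidine.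

Three things are open. Where do the atoms stand at the reactant end of the path? How high is the top, and where along the path does it lie? And does the hydrogen leave O6 while it binds to N9, or is one of these two events done when the other starts?

Two conventions are needed to read what comes next. For the energies: energies are given in electronic energy at B3LYP-D3(BJ)/def2-SVP in the gas phase, unless something else is named, and a barrier is counted from the complex of the two partners. For the bonds: bond orders are Wiberg bond orders in the IAO basis.

Start at the reactant end and look at the two gaps in the ring, the one between N7 and C5 and the one between N9 and H6, and at the bond that still holds the hydrogen. In the calculation, at 1% of the stretch of the path in which the bonds change the electronic energy at B3LYP-D3(BJ)/def2-SVP in the gas phase is 7.7 kcal/mol above the complex of the two partners, with N7-C5 at 2.34 Å (bond order 0.06), N9-H6 at 1.69 Å (0.13), O6-H6 at 1.00 Å (0.71).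

Next comes the top of the path. How high is it? The climb comes out as a barrier of 19.0 kcal/mol in electronic energy above the complex of the two partners at B3LYP-D3(BJ)/def2-SVP in the gas phase. On the same geometries, the second method yields a barrier of 25.9 kcal/mol in electronic energy above the complex of the two partners at ωB97M-V/def2-TZVP//B3LYP-D3(BJ)/def2-SVP in the gas phase.

Where on the path does this top lie? As computed, the transition state comes at 34% of the stretch of the path in which the bonds change. The place of the hydrogen between its two neighbours is what to look at there: at 34% of the stretch of the path in which the bonds change the electronic energy at B3LYP-D3(BJ)/def2-SVP in the gas phase is 19.0 kcal/mol above the complex of the two partners, with N7-C5 at 2.11 Å (bond order 0.25), N9-H6 at 1.25 Å (0.47), O6-H6 at 1.27 Å (0.39).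

That leads to the question on the hydrogen's two bonds. Is the transfer one event or two? On this the calculation is clear: along the path O6-H6 and N9-H6 change together. Each of the two has its own midpoint on the path. For the bond to oxygen, O6-H6 reaches half of its change at 35% of the stretch of the path in which the bonds change; for the bond to nitrogen, N9-H6 reaches half of its change at 35% of that stretch.

The bond between the two heavy atoms has a midpoint as well. Where is it? The bond orders show that N7-C5 reaches half of its change at 49% of that stretch.

What remains is the product end. Look at the same three contacts once again: the link between N7 and C5 that joins the two former molecules, the hydrogen on N9, and the distance from that hydrogen to the oxygen it came from. In the optimised path, at 99% of the stretch of the path in which the bonds change the electronic energy at B3LYP-D3(BJ)/def2-SVP in the gas phase is 5.5 kcal/mol below the complex of the two partners, with N7-C5 at 1.67 Å (bond order 0.69), N9-H6 at 1.02 Å (0.86), O6-H6 at 2.06 Å (0.03).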